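The forecaster could see the structures, the list of bonds that change, the level and the medium; it could see no energy, no length and no bond order from the calculation. The reaction as drawn is `C#[C:6][O:5][NH:9][CH:1](C)C>>C[C:1](C)=[NH+:9][O-:5].C#[CH:6]`.

Read it forward with me. C1-H1 breaks and C6-H1 forms, so the hydrogen moves from the isopropyl carbon onto the alkyne carbon. O5-C6 breaks, so the alkyne leaves as a small molecule. In the other product C1-N9 rises to a double bond, with a formal positive charge on N9 and a formal negative charge on O5. What ring do the reacting atoms form at the transition state? One of five atoms: H1, C1, N9, O5 and C6.

Now follow the forecast. The forecaster reasoned that a cycle this small would compress the route of the hydrogen. A bent approach onto C6 should push the barrier up. The forecaster mistakenly judged O5-C6 to be relatively weak (a bond from oxygen to an alkyne carbon is strong, and the weak one here is N9-O5), and it thought the strong terminal bond gained on C6 would help. The lone pair on N9 should push toward C1 as H1 departs, and the negative charge should collect on O5. Even so, the forecaster thought the hydrogen would stay far from linear between its two carbons. From these opposing effects the forecaster inferred a figure for the barrier.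

What about the geometry? The forecaster reasoned that C6 would be only weakly basic until O5-C6 had largely broken. Breaking of O5-C6 should therefore run ahead of the arrival of the hydrogen. The forecaster expected a strong stretch in O5-C6 and a smaller elongation in C1-H1, and it put a length on each. A heavy-atom cleavage this advanced should place the transition state late on the path.

Now turn to what the calculation gives. The saddle point carries a single imaginary frequency of 438i cm-1, and the path has a single stage.

Begin with the hydrogen on C1. Here you read C1-H1 measuring 1.11 Å at the reactant end of the path and then C1-H1 measuring 1.72 Å at the transition state. The forecast of 1.38 Å for C1-H1 is 0.34 Å shorter than the calculated value.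

Where does O5-C6 stand? You find O5-C6 measuring 1.30 Å at the reactant end of the path and then O5-C6 measuring 1.52 Å at the transition state. The forecast of 1.90 Å for O5-C6 is 0.38 Å longer than the calculated value.

And the bond that receives the hydrogen? The optimised structure has C6-H1 measuring 1.20 Å, set against C6-H1 measuring 1.09 Å at the product end of the path.

How far has each bond come? By bond order is meant the Wiberg bond order in the IAO basis, by charge the IAO charge, at B3LYP-D3(BJ)/def2-SVP. The three bonds carry C6-H1 with a bond order of 0.69 at the transition state, C1-H1 with a bond order of 0.23 and O5-C6 with a bond order of 0.76. C6-H1 has covered 77% of the way to its product bond order. C1-H1 has covered 75% of the way to its product bond order. O5-C6 has covered 36% of the way to its product bond order. The forecast that breaking of O5-C6 would run ahead of the arrival of the hydrogen does not hold. On average the three forming and breaking bonds stand at 62% of their change in bond order, and the calculation reports a synchronicity of 0.79 at the transition state. Look also at the motion across the saddle point: C1-H1 makes up 66% of the stretching of the three forming and breaking bonds in the imaginary mode. As for the sequence, along the path C1-H1 changes before O5-C6. On the look of the transition state, the blind forecast that the transition state would be late holds: this is a late transition state.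

How high is all this? What follows is electronic energy at ωB97M-V/def2-TZVP on geometries from B3LYP-D3(BJ)/def2-SVP in the gas phase wherever nothing else is named, with each barrier counted from the minimum at the reactant end of the path. The overall balance of the step comes with a 0.5 kcal/mol reaction energy in electronic energy between the minima at the two ends of the path at ωB97M-V/def2-TZVP//B3LYP-D3(BJ)/def2-SVP in the gas phase. To get across, the system has to pass a barrier of 54.9 kcal/mol in electronic energy above the minimum at the reactant end of the path at ωB97M-V/def2-TZVP//B3LYP-D3(BJ)/def2-SVP in the gas phase. The blind forecast of 38.0 kcal/mol for the barrier in electronic energy above the minimum at the reactant end of the path at ωB97M-V/def2-TZVP//B3LYP-D3(BJ)/def2-SVP in the gas phase lies 16.9 kcal/mol under the calculated value.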